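Frontier orbital energies open the analysis of the step `CO/[CH:6]=[CH:4]/[CH:8]=[CH2:9].C[C:3](c1ccccc1)=[S:2]>>CO[C@@H:6]1[CH:4]=[CH:8][CH2:9][S:2][C@:3]1(C)c1ccccc1`. As drawn, from left to right, this step is a hetero-Diels-Alder reaction of a diene with a thiocarbonyl compound. Partner A is `[CH2:9]=[CH:8]/[CH:4]=[CH:6]/OC`, which bears C4, C6, C8 and C9, and partner B is `C[C:3](=[S:2])c1ccccc1`, which bears S2 and C3. The calculation places the HOMO of partner A at -5.8 eV at B3LYP-D3(BJ)/def2-SVP and the LUMO of partner A at -0.5 eV at B3LYP-D3(BJ)/def2-SVP. Partner B has the HOMO of partner B at -5.9 eV at B3LYP-D3(BJ)/def2-SVP and the LUMO of partner B at -2.5 eV at B3LYP-D3(BJ)/def2-SVP. Which pairing of an occupied and an empty orbital lies closer in energy? The gap from the HOMO of partner B to the LUMO of partner A at B3LYP-D3(BJ)/def2-SVP, 5.4 eV, is larger than the gap from the HOMO of partner A to the LUMO of partner B at B3LYP-D3(BJ)/def2-SVP, 3.3 eV.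

Turning to the drawn structures, two bonds form, C6-C3 and C9-S2, and a ring of six atoms closes. C6 carries the methoxy group, C3 carries a methyl and a phenyl group, and C9 is a methylene end. C3-S2, C6-C4 and C8-C9 each drop to a single bond, and C4-C8 rises to a double bond. Do the two new bonds grow in one stage, and which of them has come further at the saddle point? How much charge passes between the partners there? How high is the climb, and where does the step end?

The transition state is endo, and its reacting atoms form a ring of six atoms. The optimised structure has lengths of 2.52 Å for C6-C3 and 2.17 Å for C9-S2 at the transition state. The product end of the path has C6-C3 at 1.59 Å at the product end of the path and C9-S2 at 1.85 Å. For the next questions, the bond orders are of Wiberg's kind, in the IAO basis and the charges are IAO charges, at B3LYP-D3(BJ)/def2-SVP. The bond order of C6-C3 at the transition state, 0.23, is smaller than that of C9-S2, 0.56. In terms of progress, C6-C3 has made 23% of its change in bond order at the transition state, and C9-S2 has made 57% of its change in bond order. As for the sequence, along the path C9-S2 changes before C6-C3. Along the path the bonds change in one stage. On average the two forming bonds stand at 40% of their change in bond order at the transition state, and this is a central transition state. On the matter of charge, partner A has given up 0.16 e of charge at the transition state.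

The remaining questions concern energy. Energies are given in electronic energy at ωB97X-D/def2-TZVP//B3LYP-D3(BJ)/def2-SVP in the gas phase and a barrier is counted from the separated molecules, unless something else is named. The calculation gives a barrier that comes to 10.5 kcal/mol above the separated molecules, in electronic energy at ωB97X-D/def2-TZVP//B3LYP-D3(BJ)/def2-SVP in the gas phase. The step ends with a reaction energy that comes to -28.3 kcal/mol between the separate, relaxed molecules of the two sides, in electronic energy at ωB97X-D/def2-TZVP//B3LYP-D3(BJ)/def2-SVP in the gas phase.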